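What does this step do to its two molecules, atom by atom?

Look at the groups in the drawing, `C[N-:3][N+:4]#[C:5]C(F)(F)F.O=[N+]([O-])[CH:6]=[CH2:1]>>C[N:3]1[N:4]=[C:5](C(F)(F)F)[C@H:6]([N+](=O)[O-])[CH2:1]1`: a methyl group sits on N3, a trifluoromethyl group on C5 and a nitro group on C6, while C1 is a methylene end.

As drawn, from left to right, this step is a 1,3-dipolar cycloaddition of a nitrile imine to an alkene.

The left-hand molecule, `C[N-:3][N+:4]#[C:5]C(F)(F)F`, is an open chain in which N3 bears the formal negative charge and N4 the formal positive charge, with a triple bond from N4 to C5. The right-hand molecule, `[CH2:1]=[CH:6][N+](=O)[O-]`, is nitroethene, with a double bond from C6 to C1. The product side holds one molecule, `C[N:3]1[CH2:1][C@@H:6]([N+](=O)[O-])[C:5](C(F)(F)F)=[N:4]1`, a five-membered ring made of N3, N4, C5, C6 and C1. Two bonds are new there: C5-C6 forms, joining the carbon with the trifluoromethyl group to the carbon with the nitro group, and N3-C1 forms, joining the methylated nitrogen to the methylene end. No bond is lost outright. C5-N4 drops to a double bond, and C6-C1 drops to a single bond. The formal charges on N3 and N4 are gone from the drawing. C6 is drawn as a stereocentre in the product.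

The level is B3LYP-D3(BJ)/def2-SVP in the gas phase, for geometries and harmonic frequencies too; each reaction energy is the difference between the separate, relaxed molecules of the two sides: what the product side has, less what the reactant side has; throughout this class two molecules become one; 298.15 K, every species an ideal gas at 1 atm.

For this step the calculation gives a reaction energy of -69.2 kcal/mol in electronic energy and of -49.9 kcal/mol in free energy: its correction is +19.3 kcal/mol.

Two molecules end as one, so free motion has turned into vibration: the entropy term alone comes to +15.7 kcal/mol; beside the entropy term stands +3.6 kcal/mol of zero-point energy and thermal enthalpy.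

Whatever the class, over 22,021 computed steps in which two molecules become one, the largest with 28 non-hydrogen atoms, the corrections have their median at +18.1 kcal/mol; +16.1 kcal/mol to +19.7 kcal/mol holds four in five; a step of an unknown class can go by this: add 18.1 kcal/mol to its electronic reaction energy, give or take 2.0 kcal/mol. That count is mostly of cycloadditions, though, and a whole class of any kind can lie outside its margin, often at about 15 kcal/mol.

Narrowed to this class (324 counted steps) the median correction is +19.0 kcal/mol and four in five fall between +18.1 kcal/mol and +20.4 kcal/mol; the step told here stands inside that range.

For a further step of the class: add 19.0 kcal/mol to its electronic reaction energy to obtain the one in free energy; margin 1.4 kcal/mol, as far as that range reaches from the median; a margin here is on the correction alone, not on the reaction energy's own accuracy.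

This step by the coarser rule: -51.1 kcal/mol, against -49.9 kcal/mol from the calculation, a gap of 1.2 kcal/mol, inside that rule's margin of 2.0 kcal/mol.

The class's rule yields -69.2 kcal/mol plus 19.0 kcal/mol, that is -50.2 kcal/mol, and leaves 0.3 kcal/mol to the computed -49.9 kcal/mol: inside the class's margin of 1.4 kcal/mol; on this step the class's rule is the closer of the two.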